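We start with the drawing: `COC(=O)C[N+:5](=[CH2:4])[O-:8].COC(=O)[C:1]#[N:3]>>COC(=O)C[N:5]1[CH2:4][N:3]=[C:1](C(=O)OC)[O:8]1`. On the left-hand molecule, N5 carries the formal positive charge, a double bond to the methylene end C4, the formally negative O8, and a methylene group that leads on to an ester group. C4 itself bears two hydrogens and O8 bears nothing further. On the other molecule, the ester group sits directly on C1, and N3 is the bare terminal atom of the cyano group. As drawn, from left to right, this step is a 1,3-dipolar cycloaddition of a nitrone to a cyano group. Partner A is `[CH2:4]=[N+:5]([O-:8])CC(=O)OC`, which bears C4, N5 and O8, and partner B is `COC(=O)[C:1]#[N:3]`, which bears C1 and N3.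

What has to happen? The product is a ring of five atoms. Two bonds form, C4-N3 and O8-C1. C4-N5 drops to a single bond, and N3-C1 is drawn triple on the left and double on the right. N5-O8 is drawn single on both sides. Nothing in the drawing tells us the shape of the path, so we put the questions plainly. How long are the new bonds at the saddle point? Which partner gives electrons? How high is the climb?

The optimised saddle point has C4-N3 at 2.05 Å and O8-C1 at 1.88 Å at the transition state, and its motion is a mode with a single imaginary frequency of 422i cm-1. For comparison, the finished ring has C4-N3 at 1.46 Å at the product end of the path and O8-C1 at 1.36 Å. To put the progress of each bond on one scale, we need a convention: the bond orders are of Wiberg's kind, in the IAO basis and the charges are IAO charges, at B3LYP-D3(BJ)/def2-SVP. C4-N3 has made 39% of its change in bond order at the transition state, and O8-C1 has made 39% of its change in bond order. At the transition state, O8-C1 and C4-N3 are about equally far along. The saddle point is early, and along the path the bonds change in one stage. The bonds already present in the reactants appear in the same structure as C4-N5 with a bond order of 1.40 at the transition state, N3-C1 with a bond order of 2.41 and N5-O8 with a bond order of 1.14.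

Now the direction of electron flow. Partner A has given up 0.13 e of charge at the transition state, and partner B has taken up 0.13 e of charge at the transition state.

We turn to the energies. Energies are given in electronic energy at ωB97M-V/def2-TZVP//B3LYP-D3(BJ)/def2-SVP in the gas phase and a barrier is counted from the separated molecules, unless something else is named. What does it take to bend each partner into shape? The electronic distortion energy of partner A at B3LYP-D3(BJ)/def2-SVP in the gas phase, 20.0 kcal/mol, is larger than that of partner B, 8.1 kcal/mol. Against that bending stands an electronic interaction energy of -25.9 kcal/mol between the two distorted partners at the transition state at B3LYP-D3(BJ)/def2-SVP in the gas phase.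

How high is the climb, then? The calculation gives a 6.5 kcal/mol barrier at ωB97M-V/def2-TZVP//B3LYP-D3(BJ)/def2-SVP in the gas phase, in electronic energy, above the separated molecules. And where does the step end? From end to end, the computed step comes to a -33.0 kcal/mol reaction energy at ωB97M-V/def2-TZVP//B3LYP-D3(BJ)/def2-SVP in the gas phase, in electronic energy, between the separate, relaxed molecules of the two sides.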